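Take the step as drawn and look at what sits on and next to the reacting atoms: `C[C:7]1=[CH:2]C[CH:9]=[CH:4]1.C[CH:3]=[O:8]>>C[C:7]1=[CH:4][C@H:9]2C[C@@H:2]1[C@H:3](C)[O:8]2`. The step drawn here, read from left to right, is a hetero-Diels-Alder reaction of a diene with a heterodienophile. What stands on the left? One molecule is a cyclopentadiene with a methyl group on C7, an inner carbon of the diene, right beside the end carbon C2. The other end carbon, C9, carries a hydrogen, as does C2, and a methylene group links C2 and C9 within the five-membered ring. And the other partner? It is acetaldehyde: the carbonyl carbon C3 carries a methyl group and a hydrogen, and O8 is its oxygen. On the right you find one molecule, a bicyclic ether. Which bonds are new? C2-C3 forms, and C9-O8 forms. A six-membered ring closes through C2, C3, O8, C9, C4 and C7, bridged by the methylene group. What is gone? Three drawn double bonds: C2-C7 drops to a single bond, C4-C9 drops to a single bond, and C3-O8 drops to a single bond. C7-C4 rises to a double bond. The geometries come from B3LYP-D3(BJ)/def2-SVP and stay the same at both levels; a reaction energy is the difference between the separate, relaxed molecules of the two sides; all energies are electronic energies in the gas phase. For this step the calculation gives a reaction energy of -9.6 kcal/mol at B3LYP-D3(BJ)/def2-SVP and of -3.4 kcal/mol at B3LYP-D3(BJ)/def2-TZVP: a shift of +6.2 kcal/mol. Within the class, over 648 counted steps, the median shift is +6.6 kcal/mol and eight of ten fall between +4.2 kcal/mol and +7.8 kcal/mol; among those counted, this step lies inside that span. Given a further step of the class, its reaction energy at B3LYP-D3(BJ)/def2-SVP plus 6.6 kcal/mol stands for the one at B3LYP-D3(BJ)/def2-TZVP, usually to within 2.4 kcal/mol, as far as that span reaches from the median; that margin is on the change of level alone. On this step: -9.6 kcal/mol plus 6.6 kcal/mol gives -3.0 kcal/mol; at B3LYP-D3(BJ)/def2-TZVP the calculation gives -3.4 kcal/mol, 0.4 kcal/mol away, inside the margin.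

How often such an estimate holds was counted on some computed cases of the class; for further cases it may hold less often.

With the geometries unchanged, a better level, ωB97M-V/def2-TZVP, gives this step a reaction energy of -11.7 kcal/mol.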